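The forecaster thought at once of a dipole with two different ends. Let us put the drawing on the board, with every reacting atom labelled: `Cl[C:4]#[N+:3][N-:7]c1ccccc1.Fc1ccccc1[C:1]#[CH:2]>>Fc1ccccc1-[c:1]1[c:4](Cl)[n:3][n:7](-c2ccccc2)[cH:2]1`.

The step drawn here, read from left to right, is a 1,3-dipolar cycloaddition of a nitrile imine to an alkyne.

Partner A is `Cl[C:4]#[N+:3][N-:7]c1ccccc1`, which bears N3, C4 and N7, and partner B is `[CH:2]#[C:1]c1ccccc1F`, which bears C1 and C2.

We read the drawing from left to right. N3 stands between C4 and N7. C4 bears the chlorine and N7 bears the phenyl ring. On the alkyne, C1 bears the fluorophenyl group, with its fluorine ortho to the alkyne, and C2 bears a hydrogen. Two bonds form, C4-C1 and N7-C2, and a ring of five atoms closes from C1, C2, N7, N3 and C4.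

To the forecaster, C4 should be the electrophilic terminus and N7 the nucleophilic one. The forecaster reasoned that the phenyl ring on N7 should spread the negative charge and make the dipole less reactive. It argued that attack at C1 should cost something extra because that carbon carries the aryl group. The forecaster concluded that these two costs would set the height of the barrier. The alkyne pi system was expected to act as the nucleophile toward C4, so C4-C1 should be the more advanced bond. The nitrogen-carbon bond N7-C2 should be the longer one. The forecaster pictured an early transition state, with the alkyne still nearly linear and both forming bonds long.

Now we turn to the energies. Unless something else is named, an energy here is an electronic energy at ωB97X-D/def2-TZVP on geometries from B3LYP-D3(BJ)/def2-SVP in the gas phase, and a barrier is counted from the complex of the two partners. For the step on the board, the calculation arrives at a barrier in electronic energy above the complex of the two partners at ωB97X-D/def2-TZVP//B3LYP-D3(BJ)/def2-SVP in the gas phase that comes to 14.5 kcal/mol. The blind forecast of 13.5 kcal/mol for the barrier in electronic energy above the complex of the two partners at ωB97X-D/def2-TZVP//B3LYP-D3(BJ)/def2-SVP in the gas phase lies 1.0 kcal/mol under the calculated value and counts as a hit. Past the saddle point, the path ends with a reaction energy in electronic energy between the minima at the two ends of the path at ωB97X-D/def2-TZVP//B3LYP-D3(BJ)/def2-SVP in the gas phase that comes to -106.7 kcal/mol.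

Let us look at the two bonds in the optimised saddle point. On the carbon side we have C4-C1 measuring 2.39 Å at the transition state. The forecast of 2.22 Å for C4-C1 is 0.17 Å shorter than the calculated value. On the nitrogen side we have N7-C2 measuring 2.39 Å. The forecast of 2.42 Å for N7-C2 is 0.03 Å longer than the calculated value and counts as a hit. For comparison, the closed ring has C4-C1 measuring 1.43 Å at the product end of the path and N7-C2 measuring 1.37 Å.

The orbitals of the two partners deserve a line on the board as well. The gap from the HOMO of partner B to the LUMO of partner A at B3LYP-D3(BJ)/def2-SVP, 4.2 eV, is smaller than the gap from the HOMO of partner A to the LUMO of partner B at B3LYP-D3(BJ)/def2-SVP, 4.8 eV.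

What about the shape of the path? The path has a single stage.

Next we write down the bond orders. By bond order is meant the Wiberg bond order in the IAO basis, by charge the IAO charge, at B3LYP-D3(BJ)/def2-SVP. At the saddle point we find C4-C1 with a bond order of 0.18 at the transition state and N7-C2 with a bond order of 0.18. Inside the dipole and the alkyne we find N3-N7 with a bond order of 1.41, C4-N3 with a bond order of 2.01 and C1-C2 with a bond order of 2.60.

How far along is the ring closure at this point? C4-C1 has covered 15% of the way to its product bond order, and N7-C2 has covered 15% of the way to its product bond order. The pair shows a synchronicity of 1.00 at the transition state. C4-C1 and N7-C2 are about equally far along at the transition state. On average the two forming bonds stand at 15% of their change in bond order at the transition state. The blind forecast that the transition state would be early holds: the transition state is early.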